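The trifluoromethyl member: `O=c1o[cH:9][cH:4][cH:6][c:8]1C(F)(F)F.c1csc([C:3]#[CH:7])c1>>O=C1O[C@H:9]2[CH:4]=[CH:6][C@:8]1(C(F)(F)F)[CH:7]=[C:3]2c1cccs1`. The chloro member: `O=c1o[cH:9][cH:4][cH:6][c:8]1Cl.c1csc([C:3]#[CH:7])c1>>O=C1O[C@H:9]2[CH:4]=[CH:6][C@:8]1(Cl)[CH:7]=[C:3]2c1cccs1`. Taken from left to right as drawn, the one reaction is a Diels-Alder reaction of a 2-pyrone with an alkyne and so is the other.

The alkyne on the left-hand side is the same in the trifluoromethyl member and the chloro member: a terminal triple bond, C7-C3, with hydrogen on C7 and a thiophene ring on C3. Its partner on the left-hand side is a six-membered ring holding one ring oxygen and one carbonyl carbon, and these two are bonded to each other. Going round the rest of that ring, C9 is bonded to the ring oxygen, then come C4 and C6, and C8 closes back onto the carbonyl carbon.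

The right-hand side of each reaction is one bicyclic molecule: a six-membered all-carbon ring spanned by a two-atom bridge, the carbonyl carbon and the oxygen. Two bonds form, C8-C7 and C9-C3, and no bond is gone outright. C7-C3 is a double bond on the right-hand side. C8-C6 and C4-C9 drop to single bonds, and C6-C4 rises to a double bond.

The one group changed is the one on C8: a trifluoromethyl group in the trifluoromethyl member, a chlorine atom in the chloro member. It sits on C8 on both sides, so directly on an atom whose bonds change. On the right-hand side, C8 carries this group, the carbonyl carbon, C6 and C7.

The reaction energies compared are electronic ones, for the gas phase; one definition serves both members: right-hand side less left-hand side, taken between the separate, relaxed molecules of the two sides; reaction energies are ranked with their signs, the more negative being the lower, and not ranked at 1.0 kcal/mol or less apart; the four numbers rest on the structures optimised at B3LYP-D3(BJ)/def2-SVP. The reaction energies at B3LYP-D3(BJ)/def2-SVP are -37.9 kcal/mol (the trifluoromethyl member) and -36.4 kcal/mol (the chloro member), so that the trifluoromethyl member lies 1.5 kcal/mol lower. The trifluoromethyl member's reaction energy at ωB97M-V/def2-TZVP amounts to -40.2 kcal/mol, the chloro member's to -39.1 kcal/mol: the trifluoromethyl member is lower in reaction energy by 1.1 kcal/mol. Run the chloro member's reaction forwards and the trifluoromethyl member's backwards, on paper: the energy of that exchange is the chloro member's reaction energy less the trifluoromethyl member's. The shifts from B3LYP-D3(BJ)/def2-SVP to ωB97M-V/def2-TZVP are -2.3 kcal/mol (the trifluoromethyl member) and -2.7 kcal/mol (the chloro member); that takes the difference from +1.5 kcal/mol to +1.1 kcal/mol: a change of 0.4 kcal/mol. From 315 reactions of this class 533 pairs were formed and counted: a pair's difference changes by a median of 0.4 kcal/mol, against 1.9 kcal/mol for a reaction energy alone, both as sizes; in eight pairs out of ten the change is 0.9 kcal/mol or less; for the 414 pairs that can be ranked at B3LYP-D3(BJ)/def2-SVP, the ranking at ωB97M-V/def2-TZVP is the same in 391, reversed in none and too close to call in 23; that count includes this pair. For a pair of the class that was not counted, the difference at B3LYP-D3(BJ)/def2-SVP serves as the estimate at ωB97M-V/def2-TZVP, to within 0.9 kcal/mol eight times out of ten; the ranking is kept in 391 of 414 ranked pairs; one reaction energy alone shifts by 1.9 kcal/mol in the median, at least double the 0.4 kcal/mol of a difference; agreement between the two settings is counted; the accuracy of either level is a separate matter. The rule, applied to this pair, misses by 0.4 kcal/mol, within the 0.9 kcal/mol allowed; and the trifluoromethyl member keeps the lower reaction energy from B3LYP-D3(BJ)/def2-SVP to ωB97M-V/def2-TZVP.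

How often such an estimate holds was counted on some computed cases of the class; for further cases it may hold less often.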